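The first thought on seeing `CC(=O)[N-:8][N+:3](C)=[CH2:9].c1cc([C:2]#[CH:1])co1>>CC(=O)[N:8]1[N:3](C)[CH2:9][C:2](c2ccoc2)=[CH:1]1` is of a ring closing across a triple bond. Two bonds form, C9-C2 and N8-C1, and the product carries a five-membered ring of two nitrogens and three carbons. The step drawn here, read from left to right, is a 1,3-dipolar cycloaddition of an azomethine imine to an alkyne. Partner A is `[CH2:9]=[N+:3](C)[N-:8]C(C)=O`, which bears N3, N8 and C9, and partner B is `[CH:1]#[C:2]c1ccoc1`, which bears C1 and C2. In partner A the methylene end C9 is doubly bonded to N3, which bears a methyl group and a formal positive charge. N3 is joined to N8, which bears an acetyl group and a formal negative charge. In partner B the internal alkyne carbon C2 carries the furan ring, and C1 is the terminal carbon.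

From these structures the forecaster reasoned that the acetyl group would drain charge from N8 and leave that end of the dipole less nucleophilic, which it expected to raise the barrier. It judged that C9 would be strongly electrophilic beside the positive N3 and would pair naturally with C2. It expected the furyl ring to delocalize developing charge at C2. The forecaster assumed that the unsubstituted C9 and the terminal alkyne would offer small resistance, and it reasoned from there to a figure for the barrier above the complex. The forecaster expected C9-C2 to be the shorter of the two forming bonds at the transition state, since C9 should be the most reactive end and C2 should gain from the furyl ring. N8-C1 should lag, held back by the acyl-deactivated N8. The forecaster concluded that a strongly exothermic conversion of a triple bond and a dipole into two strong sigma bonds should reach its transition state early, with both bonds still long against their product values.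

The height of the step comes next. The setting, unless another is named: electronic energy, ωB97M-V/def2-TZVP//B3LYP-D3(BJ)/def2-SVP, the gas phase, with a barrier measured from the complex of the two partners. With the saddle point and the minima on both sides kept as optimised at B3LYP-D3(BJ)/def2-SVP, the barrier in electronic energy above the complex of the two partners in the gas phase comes to 16.5 kcal/mol at B3LYP-D3(BJ)/def2-SVP, 18.1 kcal/mol at M06-2X/6-311+G(d,p), 17.1 kcal/mol at M06-2X/6-31G(d), 19.0 kcal/mol at ωB97X-D/6-311+G(d,p) and 17.9 kcal/mol at ωB97M-V/def2-TZVP. The blind forecast of 12.0 kcal/mol for the barrier in electronic energy above the complex of the two partners at ωB97M-V/def2-TZVP//B3LYP-D3(BJ)/def2-SVP in the gas phase came out 5.9 kcal/mol too low. For the step as a whole the calculation has a reaction energy of -53.7 kcal/mol between the minima at the two ends of the path, in electronic energy at ωB97M-V/def2-TZVP//B3LYP-D3(BJ)/def2-SVP in the gas phase.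

Reaching the saddle point costs each partner a change of shape. The electronic distortion energy of partner B at B3LYP-D3(BJ)/def2-SVP in the gas phase, 11.0 kcal/mol, is smaller than that of partner A, 13.4 kcal/mol. Set against that cost is an electronic interaction energy of -16.6 kcal/mol between the two distorted partners at the transition state at B3LYP-D3(BJ)/def2-SVP in the gas phase. The frontier orbitals of the two partners offer one further reading. The gap from the HOMO of partner B to the LUMO of partner A at B3LYP-D3(BJ)/def2-SVP, 4.8 eV, is smaller than the gap from the HOMO of partner A to the LUMO of partner B at B3LYP-D3(BJ)/def2-SVP, 5.7 eV.

Now the geometry of the saddle point, beginning with the carbon end. The optimised structure has C9-C2 at 2.23 Å at the transition state, on the way to C9-C2 at 1.52 Å at the product end of the path. The blind forecast of 2.22 Å for C9-C2 at the transition state came out 0.01 Å too short, which counts as a hit. At the nitrogen end the same structure has N8-C1 at 2.29 Å, on the way to N8-C1 at 1.40 Å at the product end of the path. The blind forecast of 2.42 Å for N8-C1 at the transition state came out 0.13 Å too long, which counts as a hit.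

What remains is the look of the transition state. By bond order is meant the Wiberg bond order in the IAO basis, by charge the IAO charge, at B3LYP-D3(BJ)/def2-SVP. With that scale in hand, how far have the bonds come? The two new bonds carry a bond order of 0.31 for C9-C2 at the transition state and a bond order of 0.25 for N8-C1. The old bonds of the two partners stand at a bond order of 1.41 for C9-N3 and a bond order of 2.46 for C2-C1. Charge has moved as well: partner A has given up 0.05 e of charge at the transition state, and partner B has taken up 0.05 e of charge at the transition state. In terms of progress, C9-C2 has made 31% of its change in bond order at the transition state, and N8-C1 has made 23% of its change in bond order. The two forming bonds have made 27% of their change in bond order on average. The blind forecast that the transition state would be early holds: this is an early transition state.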